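The bonds that have to break in `COC(=O)[C:2]1=[C:6](c2ccco2)[CH2:9][S:4](=O)(=O)[CH2:8]1>>COC(=O)[C:2]([C:6](c1ccco1)=[CH2:9])=[CH2:8].O=[S:4]=O` are C9-S4 and C8-S4. As drawn, from left to right, this step is a cheletropic loss of sulfur dioxide from a 3-sulfolene to a diene.

The reactant is a five-membered ring of one sulfur atom and four carbon atoms. S4 is a sulfonyl sulfur: it carries two oxygen atoms, each drawn with a double bond, and its two remaining bonds run to the methylene carbons C9 and C8. C9 is bonded to C6, C8 is bonded to C2, and C2 and C6 are joined by the one carbon-carbon double bond of the ring. C2 bears a methyl ester group through the carbonyl carbon of the ester. C6 bears a furan ring, attached through the ring carbon next to the furan oxygen. On the product side stand two separate molecules. One is sulfur dioxide, in which S4 is bonded to two oxygen atoms and to no carbon. The other is an open-chain diene with the four-carbon backbone C8, C2, C6, C9. No connection appears between atoms that are unconnected in the reactant. C9-C6 rises to a double bond, and C2-C8 rises to a double bond. C9 and C8 are the terminal methylene ends of the diene. C6-C2 drops to a single bond between the two inner carbons of the diene. The furan ring is now attached to a carbon of the C9-C6 double bond, and the ester group to a carbon of the C2-C8 double bond.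

All energies are electronic energies in the gas phase; reaction energies are differences between the separate, relaxed molecules of the two sides; one set of geometries, optimised at B3LYP-D3(BJ)/def2-SVP, serves both levels. For this step the calculation gives a reaction energy of 19.8 kcal/mol at M06-2X/def2-TZVP and of 19.6 kcal/mol at ωB97M-V/def2-TZVP, a shift of -0.2 kcal/mol. Within the class, over 493 counted steps, the median shift is +0.8 kcal/mol and eight of ten fall between +0.4 kcal/mol and +1.5 kcal/mol; this step is among those counted and lies under that span. Given a further step of the class, the estimate of the reaction energy at ωB97M-V/def2-TZVP is the value at M06-2X/def2-TZVP plus 0.8 kcal/mol, with a margin of 0.7 kcal/mol (how far the span above reaches from its median); that margin is on the change of level alone. Applied to this step, the rule turns 19.8 kcal/mol into 20.6 kcal/mol (plus 0.8 kcal/mol); at ωB97M-V/def2-TZVP the calculation gives 19.6 kcal/mol, a gap of 1.0 kcal/mol, outside the margin.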